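How high is the barrier of this one step, and what do its two changing bonds look like at the saddle point? I write the reaction down and read it. `C1(/[C@@]2(C)C([C@H](CC2)C1)(C)C)=N\CC[N:6](CC)CC.N(C(=O)[CH2:7][Cl:8])C>>CNC([CH2:7][N+:6](CC)(CC)CC/N=C1\C[C@H]2CC[C@@]1(C2(C)C)C)=O.[Cl-:8]`

I begin on the left. In the substrate, N6 carries two ethyl groups and a two-carbon chain. That chain ends in a nitrogen double-bonded to a carbon of a bridged ring system. So the substrate has two nitrogens, and only N6 gains a bond in the drawing. In the chloroacetamide, C7 is a methylene carbon bonded to Cl8 and to the amide carbonyl carbon.

Now the right side. N6 bears four carbons and a formal plus charge. Chloride stands alone with a formal minus charge. The bookkeeping is short: N6-C7 forms, and C7-Cl8 breaks. As drawn, the step is a substitution of halide by a tertiary amine.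

Both changing bonds meet at C7. How long is each at the transition state? I want the outer pictures for scale. On the breaking side I take C7-Cl8 measuring 1.79 Å at the reactant end of the path. On the forming side I take N6-C7 measuring 1.51 Å in the path's last minimum. The saddle point itself has N6-C7 at 2.11 Å and C7-Cl8 at 2.30 Å in the transition state.

Lengths alone leave me with one more question: how much of each bond is present there? I fix my terms: GFN2-xTB gave the Wiberg bond orders and the charges. The optimised structure carries a bond order of 0.34 for N6-C7 in the transition structure and a bond order of 0.52 for C7-Cl8.

Which partner gives electrons? I check the charges. The substrate has given up charge at the transition state, and the chloroacetamide has taken up charge at the saddle point.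

That leaves the height, my opening question. OrbMol v2 (a neural network potential) supplied the energies and geometries. I fix the energy terms too: numbers mean gas-phase electronic energy, measured from the two partners' complex, save where noted. The calculation gives a barrier of 26.7 kcal/mol. The path started from one initial conformer. The potential was built to copy ωB97M-V/def2-TZVPD.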